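Begin with what the drawing itself can vouch for. The reactant `C/[CH:1]=[C:4](\O)[CH:9]=O` has a methyl group on C1, and C1 is double-bonded to C4. C4 carries a hydroxyl group and is joined to C9, the carbon of an aldehyde group, which holds a doubly bonded oxygen and the hydrogen H9. In the product `C[C@@H:1]1[C:9](=O)[C@@H:4]1O` the carbons C1, C4 and C9 make a ring of three atoms. The methyl group is still on C1, the hydroxyl group is still on C4, and the oxygen on C9 is still doubly bonded, but the former H9 now stands on C4.

What does that demand of the bonds? C9-C1 forms, C4-H9 forms, C9-H9 breaks, and C4-C1 drops to a single bond. C9 stays attached to C4 and gains C1 as a second carbon neighbour, while H9 moves from C9 to C4.

The drawing stops there, and four things still have to be known. How high is the barrier? Where on the path does the transition state lie? Do the bonds change together, or one after the other? And what separates the two ends of the path in energy? The calculation adds one fact of shape: at the transition state the reacting atoms form a ring of four atoms.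

Any figure needs its terms fixed. The level is B3LYP-D3(BJ)/def2-SVP in the gas phase and the energies are given in electronic energy, unless something else is named; a barrier is counted from the minimum at the reactant end of the path. By bond order is meant the Wiberg bond order in the IAO basis, by charge the IAO charge.

What is there to look at in the molecule? Three contacts carry the story: C4-H9, C9-C1 and C9-H9. Each has a length and a bond order at every point of the path, and a sceptic asks for them at a stated place. Start at the opening edge of the stretch in which the bonds change. 2% into the stretch of the path in which the bonds change, the electronic energy at B3LYP-D3(BJ)/def2-SVP in the gas phase stands at 49.9 kcal/mol above the minimum at the reactant end of the path; C4-H9 is 2.16 Å long (bond order 0.01), C9-C1 is 2.06 Å long (0.18), C9-H9 is 1.12 Å long (0.89).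

Next comes the saddle point. Where does it stand? The transition state lies at 59% of the stretch of the path in which the bonds change. Judged by how far the bond changes have come, the transition state is central.

And how high is it? The calculation gives a barrier in electronic energy above the minimum at the reactant end of the path at B3LYP-D3(BJ)/def2-SVP in the gas phase that comes to 92.4 kcal/mol. Beside it stands a barrier in electronic energy above the minimum at the reactant end of the path at ωB97M-V/def2-TZVP//B3LYP-D3(BJ)/def2-SVP in the gas phase that comes to 91.7 kcal/mol.

Now the sequence, which the energy alone leaves open. Does one bond run ahead of the others, and if so, which? Along the path the bonds change in one stage. Along the path C9-C1 changes before C4-H9, and along the path C9-C1 changes before C9-H9. What of the two bonds to H9? Along the path C9-H9 and C4-H9 change together. Each bond has its own mark on the stretch. C9-C1 is half changed at 45% of the stretch of the path in which the bonds change, and C9-H9 is half changed at 63% of that stretch. C4-H9 is half changed at 67% of that stretch.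

One more look is owed to the far side of the saddle point, at the same three contacts, now at the closing edge of the stretch. Do C4-H9 and C9-C1 stand as bonds there, and what remains of C9-H9? 99% into the stretch of the path in which the bonds change, the electronic energy at B3LYP-D3(BJ)/def2-SVP in the gas phase stands at 44.9 kcal/mol above the minimum at the reactant end of the path; C4-H9 is 1.11 Å long (bond order 0.88), C9-C1 is 1.59 Å long (0.88), C9-H9 is 1.98 Å long (0.02). At 99% of that stretch the path is not yet at its end: the energy there lies 9.2 kcal/mol above the minimum at the product end of the path. The calculation gives a reaction energy in electronic energy between the minima at the two ends of the path at B3LYP-D3(BJ)/def2-SVP in the gas phase that comes to 35.7 kcal/mol.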